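Bonds to account for in `C(CO[C@@]([O-:6])(C1=NO[C@H]([C@H]1C)C[C@@H](C(=O)O)N)[NH+:3]1CCCC1)(F)(F)F.c1c[c:2](=[O:5])[nH:1]cc1>>[C@H](C[C@@H]1ON=C([C@@H]1C)[C@]([OH:6])(OCC(F)(F)F)[N:3]1CCCC1)(C(=O)O)N.c1ccc[n:1][c:2]1[OH:5]`: O6-H1 and H3-O5 form, N3-H3 and N1-H1 break. In kind, the step is a proton relay via 2-pyridone that turns a zwitterionic tetrahedral adduct into the neutral one.

Now, what sits on those atoms. In the substrate one tetrahedral carbon carries four groups: O6 with a formal negative charge, N3 with a formal positive charge and H3 on it, a trifluoroethoxy oxygen, and a ring carbon that is double-bonded to nitrogen. The amine ring on that tetrahedral carbon has five members. In the pyridone, N1 bears H1 and is bonded to C2, and C2 bears O5. So one small molecule gives up H1 at N1 and takes up H3 at O5. In the product neither O6 nor N3 bears a formal charge: O6 is a hydroxyl oxygen holding the former H1, and N3 is a plain tertiary amine nitrogen.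

Open points for the notes: where does H1 sit between N1 and O6 in the transition structure, and where does H3 sit between N3 and O5? What happens to the bond between C2 and O5 there?

The two breaking bonds show N3-H3 at 1.04 Å at the start of the path and N1-H1 at 1.05 Å at the reactant end of the path. Of that pair, N1-H1 at the transition state, 1.38 Å, is longer than N3-H3, 1.11 Å. For the forming pair, O6-H1 at the saddle, 1.13 Å, is shorter than H3-O5, 1.46 Å. Those new bonds show O6-H1 at 1.00 Å at the product end of the path and H3-O5 at 1.00 Å at the product end.

How far has each bond changed? For that question, GFN2-xTB provided the bond orders, of Wiberg's kind. Around H1 the computation returns an N1-H1 bond order of 0.34 at the transition state beside an O6-H1 bond order of 0.53. Around H3 the computed structure has an N3-H3 bond order of 0.67 beside an H3-O5 bond order of 0.21. O5-C2 is drawn double in the pyridone and single in the product. The saddle point carries an O5-C2 bond order of 1.40 in the transition structure.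

How high does the barrier lie, and where does the step finish? For the energies, gas-phase free energy (298 K, 1 atm, low modes treated after Grimme) is meant, measured from the minimum at the start of the path, where nothing else is named; at the reactant end the molecules form a single complex. A neural network potential named OrbMol v2 supplied the coordinates and energies. The calculation puts the step at a 3.1 kcal/mol barrier. Its balance comes out as a -0.1 kcal/mol reaction energy from start to end of the path, the products lying together as one complex. The barrier is that of one starting conformer. The potential approximates ωB97M-V with def2-TZVPD. To match DFT on steps of this kind, the energy of the saddle point was lowered by three tenths of a kcal/mol.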